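`Br/[CH:7]=[CH:3]/[CH:9]=[CH2:5].O=C/[CH:6]=[CH:4]/C(F)(F)F`

What has to be made, and what has to change, among the bonds C5-C6, C7-C4, C9-C3, C5-C9, C3-C7 and C6-C4 in the reaction `Br/[CH:7]=[CH:3]/[CH:9]=[CH2:5].O=C/[CH:6]=[CH:4]/C(F)(F)F>>O=C[C@@H:6]1[CH2:5][CH:9]=[CH:3][C@@H:7](Br)[C@H:4]1C(F)(F)F`? The step drawn here, read from left to right, is a Diels-Alder reaction.

Which molecules meet? The diene `Br/[CH:7]=[CH:3]/[CH:9]=[CH2:5]` is a chain of four carbons, with double bonds at C3-C7 and C5-C9 and a single bond at C9-C3. C7 carries the bromine, and C5 is a methylene end. The second molecule, `O=C/[CH:6]=[CH:4]/C(F)(F)F`, is an aldehyde with one carbon-carbon double bond, C6-C4. C6 carries the formyl group and C4 the trifluoromethyl group. Both molecules are drawn with trans double bonds at the atoms that react: C3-C7 in the diene and C6-C4 in the aldehyde.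

How do the bonds change? C5-C6 forms, joining the methylene end of the diene to the carbon with the formyl group. C7-C4 forms, joining the carbon with the bromine to the carbon with the trifluoromethyl group. C5-C9, C3-C7 and C6-C4 each drop to a single bond, and C9-C3 rises to a double bond. The bromine, the formyl group and the trifluoromethyl group all stay on their carbons.

What is new in the product? `O=C[C@@H:6]1[CH2:5][CH:9]=[CH:3][C@@H:7](Br)[C@H:4]1C(F)(F)F` holds a six-membered carbon ring with one double bond in it, C9-C3. Three neighbouring ring carbons, C6, C4 and C7, are drawn with defined configurations and bear the formyl group, the trifluoromethyl group and the bromine.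

What shape does the saddle point have? There the reacting atoms form a ring of six atoms; the transition state is exo, with the diene s-cis.

Counted from the separated molecules: electronic energies, gas phase, geometries from B3LYP-D3(BJ)/def2-SVP throughout. +7.6 kcal/mol: by so much this step's barrier moves from B3LYP-D3(BJ)/def2-SVP, 9.3 kcal/mol, to ωB97M-V/def2-TZVP, 16.9 kcal/mol. Over 3,831 steps of the class, computed alike, that change has a median of +6.7 kcal/mol; its middle eight tenths run from +4.2 kcal/mol to +8.0 kcal/mol: this step lies inside that span. Add the class's median to a barrier at B3LYP-D3(BJ)/def2-SVP: in eight of ten or more of these steps the sum lay within 2.5 kcal/mol of the barrier at ωB97M-V/def2-TZVP; on a next step of the class allow for as much. Held against this step: the sum, 16.0 kcal/mol, lies 0.9 kcal/mol from the barrier at ωB97M-V/def2-TZVP, 16.9 kcal/mol: inside the allowance.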